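`Brc1ccc(C[C:9]#[CH:4])cc1.C[B:6](Cl)[Cl:2]`

The bonds to make are C4-B6 and C9-Cl2, the bond to break is B6-Cl2, and all three carry their labels in the reaction as drawn: `Brc1ccc(C[C:9]#[CH:4])cc1.C[B:6](Cl)[Cl:2]>>C[B:6](Cl)/[CH:4]=[C:9](/Cc1ccc(Br)cc1)[Cl:2]`. As drawn, from left to right, this step is a haloboration of an alkyne, boron and the halogen adding to one side over four centres. The first molecule is a terminal alkyne. Its end carbon, C4, carries one hydrogen, and its inner carbon, C9, carries a methylene group. That methylene links the alkyne to a benzene ring with a bromine atom para to it. The second molecule is a small boron compound in which B6 bears three groups, a methyl group and two chlorine atoms. Cl2 is one of those two chlorine atoms. It leaves B6 for C9, while B6 takes up a bond to C4, so the boron goes to the end of the alkyne and the chlorine to its inner carbon. What is new in the product is a carbon-carbon double bond in place of the triple bond, C4-C9, with C4 bearing hydrogen and boron, C9 bearing Cl2 and the methylene group, and B6 and Cl2 cis across it as drawn. The two barriers told here count from the separated molecules; in this class two molecules meet at the saddle point; all at B3LYP-D3(BJ)/def2-SVP, geometries and harmonic frequencies too, as ideal gases at 298.15 K and 1 atm each. To the electronic barrier are added the changes in zero-point energy and thermal enthalpy and the entropy term, which is minus the temperature times the change in entropy. A correction of +14.7 kcal/mol leads from this step's barrier of 8.9 kcal/mol in electronic energy to 23.6 kcal/mol in free energy. Two molecules become one unit at the saddle point, so free motion turns into vibration: the entropy term alone comes to +14.7 kcal/mol. Over 59 counted steps of the class: a median correction of +12.3 kcal/mol, +10.4 kcal/mol to +13.9 kcal/mol for four in five; this step's correction lies over that range. On a further step of the class add 12.3 kcal/mol to the electronic barrier and keep a margin of 1.9 kcal/mol: that held in at least four of five counted steps. 8.9 kcal/mol plus 12.3 kcal/mol makes 21.2 kcal/mol; computed: 23.6 kcal/mol; the gap, 2.4 kcal/mol, lies outside the margin.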